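The same atoms stay bonded on both sides of this step, and start and end are drawn alike: `c1c([c:5]([n:3]([n:8]1)-[c:1]1[c:9]2c(cc([s:6]2)Cc2cccc(c2)C(F)(F)F)cc[cH:4]1)[CH3:2])C(=O)NCCOC`. The amide with its ether tail stays on the pyrazole, and the benzyl group with its trifluoromethyl stays on the thiophene ring. The motion sits in the bond N3-C1, which joins the five-membered pyrazole to the six-membered ring of the benzothiophene. What happens here is a biaryl-type turn through the plane. Next to the axis, N8 is bare, C5 bears a methyl group, C4 bears a hydrogen and C9 belongs to a fused ring. Energies and coordinates were obtained with OrbMol v2, which is a neural network potential.

Before any numbers came in, the forecaster worked from the drawing and the motion alone, and it looked at one contact on each side of the bond. On one side it saw the methyl on C5 pushed against H4 on C4 in the flat form, and it judged that clash the main cost, moderate rather than severe, as C4 carries only hydrogen and the five-membered ring splays its substituents outward. On the other side it reasoned that the lone pair of N8 could donate toward S6 in the flat form, an attractive contact that offset part of the methyl clash, and that conjugation between the rings helped a little. It concluded that the start minimum was twisted but short of perpendicular, with the methyl driving the twist and the sulfur contact and conjugation holding it back. It therefore judged the passage through the flat form to be cheap, and it set aside the amide, the ether tail and the trifluoromethyl benzyl group as too remote to matter much.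

Here is what the calculation found. At the transition state C5 faces C4 and N8 faces C9. How far do the rings turn from each other along the way? In the first minimum the twist of one ring against the other is about 50°, at the transition state 0°, in the second minimum about 50°. For the twist at the start the guess was 47°, about 3° too narrow. Where do the atoms come nearest as they go by? Where C5 passes C4, the nearest approach is H2···H4 at 2.05 Å, and where N8 passes C9, the nearest approach is N8···S6 at 2.69 Å. In the first minimum N3-C1 is 1.42 Å, at the transition state 1.43 Å, in the second minimum 1.42 Å. The angle N3-C1-C9 stays at 120° throughout.

What does the crossing cost? Barriers start from the first minimum, as gas-phase electronic energy, where nothing else is named. The passage takes a barrier of 3.5 kcal/mol in electronic energy. The path started from one initial conformer. On the barrier in electronic energy the forecaster named 3.0 kcal/mol, which is 0.5 kcal/mol too low. The same crossing carries a free energy barrier of 5.0 kcal/mol at 298 K (low modes treated after Grimme). The potential was built to copy ωB97M-V with def2-TZVPD. End minus start comes to 0.1 kcal/mol in electronic energy, and the two count as level. The free energy of the step at 298 K comes to 0.5 kcal/mol. Note the reach of this work before you plan around it. Only this passage was computed, not the one that brings C5 past C9.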